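`[N-:4]=[N+:6]=[O:9].C[C:1](CC#N)=[CH2:2]`

Begin with what stays the same in both reactions. You have the small three-atom molecule `[N-]=[N+]=O`, and you have an alkene with a methylene end, C2, and a substituted end, C1, which carries a methyl group. Here is the first case as drawn: `[N-:4]=[N+:6]=[O:9].C[C:1](CC#N)=[CH2:2]>>C[C@:1]1(CC#N)[N:4]=[N:6][O:9][CH2:2]1`. What must happen? Two bonds form, O9-C2 and N4-C1. The ring that closes has five atoms: C1, N4, N6, O9 and C2. Meanwhile C2-C1 drops to a single bond, and O9-N6 drops to a single bond too. All of that is common to both reactions.

So what is changed? One group. In the first alkene, `[CH2:2]=[C:1](C)CC#N`, C1 carries a cyanomethyl group. In the second, `[CH2:2]=[C:1](C)C(=O)OC(C)(C)C`, the same position carries a tert-butoxycarbonyl group, an ester group joined directly to the carbon. Where does that sit relative to the reacting atoms? Right on one of them: C1 is an atom that gains a bond, and C2 is its neighbour.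

That leaves you with three open questions. What does the swap do to the barrier? Does it reach the new bond at C1 alone, or the one at C2 as well? And where does each reaction end up?

Take the energy question now. Here the level is ωB97M-V/def2-TZVP//B3LYP-D3(BJ)/def2-SVP in the gas phase, energies are told in electronic energy and a barrier is measured from the separated molecules, save where something else is named. For this pair, going from the cyanomethyl member to the tert-butoxycarbonyl member lowers the barrier in electronic energy above the separated molecules at ωB97M-V/def2-TZVP//B3LYP-D3(BJ)/def2-SVP in the gas phase by 2.4 kcal/mol, from 30.5 kcal/mol to 28.1 kcal/mol.

Next, put the two transition states beside each other. By bond order is meant the Wiberg bond order in the IAO basis, by charge the IAO charge, at B3LYP-D3(BJ)/def2-SVP. Where does each one stand on its path? The transition state is central in both members. Now the bonds, one at a time: N4-C1 comes up for inspection, as it is made at the carbon carrying the group, and then O9-C2 at the methylene end. How far has each come, and what charge sits on the two atoms of the three-atom molecule that make them? The two members are about the same in the share of its change in bond order that O9-C2 has made, the share of its change in bond order that N4-C1 has made, the charge on O9 and the charge on N4, all at the transition state.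

What about the two alkene carbons? The atom that carries the group is C1. There, the charge on C1 at the transition state of the tert-butoxycarbonyl member, -0.03 e, is more negative than that at the transition state of the cyanomethyl member, 0.04 e. Now move one atom over to the methylene end, C2. Here, the charge on C2 at the transition state of the tert-butoxycarbonyl member, -0.18 e, is more positive than that at the transition state of the cyanomethyl member, -0.21 e.

And where does each step end, once the ring is closed? The reaction energy in electronic energy between the separate, relaxed molecules of the two sides at ωB97M-V/def2-TZVP//B3LYP-D3(BJ)/def2-SVP in the gas phase for the tert-butoxycarbonyl member, -8.9 kcal/mol, is higher than that for the cyanomethyl member, -11.4 kcal/mol.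

Take one last look at the barriers, this time at the level used for the geometries. There, the barrier in electronic energy above the separated molecules at B3LYP-D3(BJ)/def2-SVP in the gas phase for the tert-butoxycarbonyl member, 23.4 kcal/mol, is lower than that for the cyanomethyl member, 25.1 kcal/mol.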